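`C[Si](C)(C)C[C:6](=O)[O:4]/[CH:5]=[N:1]/C>>C[Si](C)(C)C[C:6](=O)[N:1](C)[CH:5]=[O:4]`

`C/[N:1]=[CH:5]/[O:4][CH:6]=O>>C[N:1]([CH:5]=[O:4])[CH:6]=O`

The two reactions drawn here belong to one class: read from left to right, each is a Mumm rearrangement.

One group separates the two structures: C6 carries a (trimethylsilyl)methyl group in the (trimethylsilyl)methyl member and a plain hydrogen in the hydrogen member. Everything else is shared. Each reactant is an open chain: a methyl on N1, N1 double-bonded to C5, C5 bearing one hydrogen and the single-bonded oxygen O4, and O4 joined to the carbonyl carbon C6. Reading the chain from end to end, N1 and C6 are linked through C5 and O4, and no ring is drawn anywhere. In both reactions N1-C6 forms and O4-C6 breaks. In the same step, C5-O4 rises to a double bond and C5-N1 drops to a single bond. Note for later: the changed group sits directly on C6, an atom that takes part in both drawn bond changes. In the (trimethylsilyl)methyl member, a methylene carbon is attached to C6, and the silicon with its three methyls is attached to that methylene. Both products are imides, with N1 bearing the methyl, a formyl group made of C5 and O4, and the acyl group at C6. The hydrogen member gives a nitrogen with one methyl and two formyl groups; the (trimethylsilyl)methyl member gives a nitrogen with one methyl, one formyl and one (trimethylsilyl)acetyl group.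

Gaps of 1.0 kcal/mol or less are left uncalled; for either member a barrier is the height above the reactant at its lowest located minimum; electronic energy and the gas phase apply to every barrier here; one set of geometries, from B3LYP-D3(BJ)/def2-SVP, serves both levels.

For the (trimethylsilyl)methyl member the barrier at B3LYP-D3(BJ)/def2-SVP is 21.5 kcal/mol, for the hydrogen member it is 22.8 kcal/mol; between the two lies a gap of 1.3 kcal/mol, the (trimethylsilyl)methyl member being the lower.

The (trimethylsilyl)methyl member comes to a barrier of 23.6 kcal/mol at ωB97M-V/def2-TZVP, the hydrogen member to one of 23.8 kcal/mol, a gap of 0.2 kcal/mol: too close to call.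

The (trimethylsilyl)methyl member's barrier moves by +2.1 kcal/mol from B3LYP-D3(BJ)/def2-SVP to ωB97M-V/def2-TZVP, the hydrogen member's by +1.0 kcal/mol; taken as the hydrogen member's barrier less the (trimethylsilyl)methyl member's, the gap is +1.3 kcal/mol at B3LYP-D3(BJ)/def2-SVP and +0.2 kcal/mol at ωB97M-V/def2-TZVP, a move of 1.1 kcal/mol.

With 136 pairs of 109 reactions of this class counted, the same change of level moves a barrier by 1.9 kcal/mol in the median and a pair's gap by 0.5 kcal/mol, sizes without sign; eight of ten gaps move by 0.9 kcal/mol or less; the order that is called at B3LYP-D3(BJ)/def2-SVP, in 70 pairs, stands at ωB97M-V/def2-TZVP in 63, is turned round in none and is too close to call in 7; the count takes in this pair too.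

With a further pair of the class in view, carry the gap over from B3LYP-D3(BJ)/def2-SVP to ωB97M-V/def2-TZVP unchanged and allow 0.9 kcal/mol, which covers eight cases of ten; against a gap's 0.5 kcal/mol, a barrier's own median move is 1.9 kcal/mol: twice as much or more; what is counted is what the change of level does to a pair's gap, not the error of either level.

Here the gap moves by 1.1 kcal/mol, which is beyond the allowance of 0.9 kcal/mol; the pair's order, called at B3LYP-D3(BJ)/def2-SVP, comes too close to call at ωB97M-V/def2-TZVP.

How often such an estimate holds was counted on some computed cases of the class; for further cases it may hold less often.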